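Can you walk me through which bonds change in this hydrogen shift, atom by atom?

Read them from the drawing `Fc1cc(F)cc([C:2]#[N+:7][CH-:8]/[CH:3]=[CH:5]\[CH3:10])c1>>Fc1cc(F)cc(/[CH:2]=[N:7]/[CH:8]=[CH:3]\[CH:5]=[CH2:10])c1`: a new bond H10-C2 forms, and the bond H10-C10 breaks. The step drawn here, read from left to right, is a [1,6] shift of hydrogen from a methyl group, cis to the dipole on the far carbon of the vinyl group, to the nitrile carbon of a C-vinyl nitrile ylide, giving a 2-azatriene.

Start on the left. The reactant is a nitrile ylide, and C2 is its nitrile carbon. C2 carries a phenyl ring with fluorine at both meta positions, and it holds no hydrogen. A triple bond joins C2 to N7, which bears the positive formal charge. N7 is bonded to C8, which bears the negative formal charge and one hydrogen. C8 is bonded to C3, and a double bond joins C3 to C5. C5 is bonded to C10, the methyl carbon, and H10 is one of the three hydrogens on C10.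

Now the right. The product is the azatriene, with no formal charges. C2 carries the former H10 next to the ring, and a double bond joins C2 to N7. C3-C8 rises to a double bond, with N7 and C5 drawn cis on it. C5-C3 drops to a single bond. C10-C5 rises to a double bond, and C10 is a methylene end with two hydrogens.

The geometries come from B3LYP-D3(BJ)/def2-SVP and stay the same at both levels; reaction energies are differences between the reactant and the product, each at its lowest located minimum; the energies are electronic, in the gas phase. The reaction energy of this step is -27.0 kcal/mol at B3LYP-D3(BJ)/def2-SVP, -29.9 kcal/mol at ωB97M-V/def2-TZVP: a shift of -2.9 kcal/mol. Over 166 counted steps of this class, the shift has a median of -4.0 kcal/mol, eight of ten from -5.5 kcal/mol to -2.6 kcal/mol; this step is not among those counted; it lies inside that span. With a further step of this class in hand, its reaction energy at B3LYP-D3(BJ)/def2-SVP less 4.0 kcal/mol stands for the one at ωB97M-V/def2-TZVP, usually to within 1.5 kcal/mol, as far as that span reaches from the median; such a margin covers the move from one level to the other and says nothing of the error left at the second. This step by the rule: -27.0 kcal/mol less 4.0 kcal/mol comes to -31.0 kcal/mol; at ωB97M-V/def2-TZVP the calculation gives -29.9 kcal/mol, 1.1 kcal/mol away, inside the margin; if the 4.0 kcal/mol is left out, the gap comes to 2.9 kcal/mol.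

How often such an estimate holds was counted on some computed cases of the class; for further cases it may hold less often.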